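`c1ccc([C:9]#[N+:8][S-:5])cc1.C1CC1[C:7]#[CH:2]>>c1ccc(-[c:9]2[n:8][s:5][cH:2][c:7]2C2CC2)cc1`

`c1ccc([C:9]#[N+:8][S-:5])cc1.c1coc([C:7]#[CH:2])c1>>c1ccc(-[c:9]2[n:8][s:5][cH:2][c:7]2-c2ccco2)cc1`

The two reactions shown share their class: either one, taken from left to right as drawn, is a 1,3-dipolar cycloaddition of a nitrile sulfide to an alkyne.

The cyclopropyl member and the 2-furyl member share one molecule on the left-hand side, the nitrile sulfide: a phenyl ring stands on C9, C9 is bonded to N8 by a triple bond and N8 to S5 by a single bond, with a formal positive charge on N8 and a formal negative charge on S5. The other molecule on the left-hand side of each member is a terminal alkyne, with a triple bond C7-C2 and a hydrogen on C2. The right-hand side of each reaction is one molecule, built around a five-membered ring of one sulfur, one nitrogen and three carbons. Two bonds are new in both members: C9-C7 forms and S5-C2 forms, and these close the ring. No bond between the labelled atoms is gone. C9-N8 and C7-C2, triple on the left-hand side, are ring bonds on the right-hand side, where the formal charges are absent. The one group that is changed stands on C7. In the cyclopropyl member it is a three-membered ring of carbons; in the 2-furyl member it is a five-membered ring of four carbons and one oxygen, attached through a carbon next to the oxygen. On the left-hand side this group stands on the alkyne carbon C7, bonded to C2; on the right-hand side it stands on the ring carbon C7, between C9 and C2. On each side, then, it sits on an atom whose bonds change.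

The four numbers rest on the structures optimised in the gas phase; the four reaction energies are electronic energies, computed at B3LYP-D3(BJ)/def2-SVP; lower means more negative or less positive, and a lower member is named only where the two differ by more than 1.0 kcal/mol; a reaction energy is, for both members, the difference between the separate, relaxed molecules of the two sides, left-hand side subtracted from right-hand side.

In the gas phase the cyclopropyl member shows a reaction energy of -77.5 kcal/mol, the 2-furyl member one of -78.7 kcal/mol: the 2-furyl member is lower in reaction energy by 1.2 kcal/mol.

Taken in a conductor-like polarizable continuum model of toluene, the reaction energy is -75.7 kcal/mol in the cyclopropyl member's case and -76.7 kcal/mol in the 2-furyl member's: too close to call, the difference being 1.0 kcal/mol.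

Subtracting the cyclopropyl member's reaction energy from the 2-furyl member's gives the energy of a formal exchange: the 2-furyl member's reaction forwards, the cyclopropyl member's backwards.

As the medium changes, the cyclopropyl member's reaction energy shifts by +1.8 kcal/mol, the 2-furyl member's by +2.0 kcal/mol; that takes the difference from -1.2 kcal/mol to -1.0 kcal/mol: a change of 0.2 kcal/mol.

For 434 counted pairs from 325 reactions of the class, one reaction energy shifts by 1.8 kcal/mol and a pair's difference by 0.2 kcal/mol (median sizes); in eight pairs out of ten the difference changes by 0.5 kcal/mol at most; for the 229 pairs that can be ranked in the gas phase, the ranking in the conductor-like model of toluene is the same in 209, reversed in none and too close to call in 20; this pair is one of the pairs counted for the class.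

On a further pair from this class, the difference in the conductor-like model of toluene can be put equal to the one in the gas phase, a rule that is off by 0.5 kcal/mol or less eight times out of ten; the lower member stays the lower in 209 of 229 pairs that can be ranked; one reaction energy alone shifts by 1.8 kcal/mol in the median, at least double the 0.2 kcal/mol of a difference; what is measured is the change of medium, not the error of the continuum model.

Carried over unchanged, this pair's difference would be off by 0.2 kcal/mol, within the 0.5 kcal/mol allowed; in the gas phase the lower reaction energy belongs to the 2-furyl member; in the conductor-like model of toluene the call is too close.

How often such an estimate holds was counted on some computed cases of the class; for further cases it may hold less often.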